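The ring of atoms in which the bonds change can be read from the reaction as drawn: `Br[C:7]#[N+:9][O-:1].CC(=O)/[CH:4]=[CH:2]/N(C)C>>CC(=O)[C@H:4]1[C:7](Br)=[N:9][O:1][C@@H:2]1N(C)C`. At the saddle point five atoms make up that ring: C7, N9 and O1 from one partner, C4 and C2 from the other. In the transition state the carbonyl of the acetyl group is s-cis to the reacting C4-C2 double bond. This discussion concerns that one step, and it starts from the drawn structures.

Take the partner `[O-:1][N+:9]#[C:7]Br`. In it C7 is triply bonded to N9, N9 bears a formal positive charge, O1 bears a formal negative charge, and a bromine stands on C7. Of the three atoms C7, N9 and O1, the two at the ends are C7 and O1. The partner `CC(=O)/[CH:4]=[CH:2]/N(C)C` brings the carbon-carbon double bond C4-C2. C4 bears the acetyl group, C2 bears the dimethylamino group, and each of the two carbons carries one hydrogen.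

Which end meets which carbon? The product `CC(=O)[C@H:4]1[C:7](Br)=[N:9][O:1][C@@H:2]1N(C)C` answers that: it has C7 bonded to C4 and O1 bonded to C2. Reading across the arrow, C7-C4 forms and O1-C2 forms in the same step. C7-N9 drops to a double bond, and C4-C2 drops to a single bond. The product as drawn bears no formal charge on N9 or O1. It contains a five-membered ring of C4, C7, N9, O1 and C2, with the acetyl and dimethylamino groups outside the ring, and both C4 and C2 are drawn as stereocentres.

How high is the barrier of this step?

Energies are electronic, at B3LYP-D3(BJ)/def2-SVP; the barrier is counted from the complex of the two partners; each number in a solvent rests on single points at the gas-phase geometries and is set against the gas phase; 0.5 kcal/mol or less counts as about the same. For this step the calculation finds a barrier of 10.7 kcal/mol in the gas phase. With the conductor-like model, acetonitrile lowers the barrier by 1.5 kcal/mol; toluene lowers it by 0.7 kcal/mol. C2 keeps its dimethylamino group through the step, and C4 keeps its acetyl group. With SMD, acetonitrile lowers the barrier by 2.0 kcal/mol; toluene lowers it by 0.7 kcal/mol. C7 keeps its bromine in the product. The conductor-like model and SMD lie within 0.5 kcal/mol of each other in the barrier, for each solvent. By charge is meant the IAO charge. The labelled atoms are O1, N9 and C7 of `[O-:1][N+:9]#[C:7]Br` and C4 and C2 of `CC(=O)/[CH:4]=[CH:2]/N(C)C`; at them C7-C4 and O1-C2 form, C7-N9 drops to a double bond and C4-C2 drops to a single bond. The labelled atoms bear 0.21 e less charge, whatever its sign, at the transition state than at the reactant end of the path. In every 100 steps computed alike whose labelled atoms bear over 0.10 e less charge, signs aside, at the transition state, acetonitrile in the conductor-like model lowers the barrier in 31, raises it in 33 and leaves it about the same in 36: this step belongs to the 31 with the lower barrier; in SMD acetonitrile lowers this step's barrier.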